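`C/[N:3]=[N+:4](\C)[N-:1]c1c(F)c(F)c(F)c(F)c1F.FC(F)(F)[C:7]#[CH:9]>>C[N:3]1[N:4](C)[N:1](c2c(F)c(F)c(F)c(F)c2F)[CH:9]=[C:7]1C(F)(F)F`

`C/[N:3]=[N+:4](\C)[N-:1]c1ccccc1.FC(F)(F)[C:7]#[CH:9]>>C[N:3]1[N:4](C)[N:1](c2ccccc2)[CH:9]=[C:7]1C(F)(F)F`

The two reactions shown share their class: either one, taken from left to right as drawn, is a 1,3-dipolar cycloaddition of an azimine to an alkyne.

Common to the pentafluorophenyl member and the phenyl member are the alkyne and the three-nitrogen chain of the azimine. The left-hand side of each reaction holds two separate molecules. One is the alkyne, whose triple bond C7-C9 carries a trifluoromethyl group on C7 and a hydrogen on C9. The other is the azimine, an open chain running N3, N4, N1: N3 bears a methyl group and is double-bonded to N4, N4 bears a methyl group and the formal positive charge, and N1 bears the formal negative charge and an aryl group. The right-hand side of each reaction holds one neutral molecule, a five-membered ring of the atoms N3, N4, N1, C9 and C7. Two bonds are new there: N3-C7 forms and N1-C9 forms. N3-N4 drops to a single bond, C7-C9 is a double bond in place of the triple bond, and the two formal charges are gone. The one group that is changed is the aryl group. In the pentafluorophenyl member, the five ring carbons not bonded to N1 each carry fluorine; in the phenyl member, each carries hydrogen. On both sides of both reactions this group sits directly on N1, an atom whose bonds change.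

Reactants and products keep the structures optimised at B3LYP-D3(BJ)/def2-SVP, at whichever level their energy is computed; what is compared throughout is the electronic reaction energy in the gas phase; which member has the lower, that is the more negative, reaction energy is said only for differences above 1.0 kcal/mol; either member's reaction energy is a difference between the separate, relaxed molecules of the two sides: right-hand side less left-hand side.

The pentafluorophenyl member's reaction energy at B3LYP-D3(BJ)/def2-SVP amounts to -60.0 kcal/mol, the phenyl member's to -63.7 kcal/mol: a difference of 3.7 kcal/mol, and the phenyl member lies lower.

At ωB97M-V/def2-TZVP the reaction energy of the pentafluorophenyl member is -57.3 kcal/mol and that of the phenyl member -64.0 kcal/mol; the two differ by 6.7 kcal/mol, with the phenyl member the lower.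

On paper, the phenyl member's reaction forwards and the pentafluorophenyl member's backwards add up to an exchange, whose energy is the phenyl member's reaction energy less the pentafluorophenyl member's.

The step from B3LYP-D3(BJ)/def2-SVP to ωB97M-V/def2-TZVP changes the reaction energy of the pentafluorophenyl member by +2.7 kcal/mol and that of the phenyl member by -0.3 kcal/mol; with its sign, the difference is -3.7 kcal/mol before and -6.7 kcal/mol after the change, 3.0 kcal/mol apart.

In this class, where 570 pairs of 377 reactions are counted, by size, reaction energies shift by 1.6 kcal/mol in the median and differences change by 1.1 kcal/mol; eight in ten differences change by no more than 2.0 kcal/mol; 447 pairs can be ranked at B3LYP-D3(BJ)/def2-SVP, and at ωB97M-V/def2-TZVP the ranking is unchanged in 417, reversed in 1 and lost, as too close, in 29; this pair is part of that count.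

For a pair of the class that was not counted, the difference at B3LYP-D3(BJ)/def2-SVP serves as the estimate at ωB97M-V/def2-TZVP, to within 2.0 kcal/mol eight times out of ten; the ranking is kept in 417 of 447 ranked pairs; the 1.1 kcal/mol of a difference compares with 1.6 kcal/mol for a reaction energy on its own: larger, though not double; whether either level is right in itself, these counts do not say.

Carried over unchanged, this pair's difference would be off by 3.0 kcal/mol, outside the 2.0 kcal/mol allowed; at B3LYP-D3(BJ)/def2-SVP as at ωB97M-V/def2-TZVP, the lower reaction energy belongs to the phenyl member.

How often such an estimate holds was counted on some computed cases of the class; for further cases it may hold less often.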